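How high is the barrier of this step, when one and the same saddle point seems to carry several different numbers?

Let us begin with the drawing, and leave the numbers aside for a moment: `C[C@@H:6](c1cccc(C#N)c1)/[CH:1]=[CH:5]\[CH:7]=[CH2:3]>>C/[C:6](c1cccc(C#N)c1)=[CH:1]\[CH:5]=[CH:7]/[CH3:3]`. On the left, C6 carries four groups: a methyl group, a benzene ring with a cyano group in the meta position, the hydrogen H6, and the chain that begins at C1. That chain runs through C5 and C7 and stops at the methylene end, C3. Now compare the two sides. H6-C6 breaks and H6-C3 forms, so C3 ends up as a methyl group. C6-C1 rises to a double bond, and so does C5-C7. C1-C5 drops to a single bond, and so does C7-C3. The step drawn here, read from left to right, is a [1,5]-sigmatropic hydrogen shift.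

Now your question can be put in pieces. How high does the saddle point stand? From which starting point is that height counted, and in what kind of energy? What becomes of the number when the level of theory is changed? And where does the step lead?

We need a convention for the energies before we can quote any of them. What follows is electronic energy at ωB97M-V/def2-TZVP on geometries from B3LYP-D3(BJ)/def2-SVP in the gas phase, with each barrier counted from the reactant at its lowest located minimum, wherever nothing else is named. On that footing, the hydrogen shift has a 37.1 kcal/mol barrier above the reactant at its lowest located minimum, in electronic energy at ωB97M-V/def2-TZVP//B3LYP-D3(BJ)/def2-SVP in the gas phase.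

What becomes of that number when the structures stay put and only the level of theory changes? Keeping the structures of the saddle point and of the minima on both sides as B3LYP-D3(BJ)/def2-SVP gave them, the barrier in electronic energy above the reactant at its lowest located minimum in the gas phase is 32.7 kcal/mol at B3LYP-D3(BJ)/def2-SVP, 35.6 kcal/mol at B3LYP/6-31G(d), 33.7 kcal/mol at B3LYP-D3(BJ)/6-31G(d), 34.4 kcal/mol at B3LYP-D3(BJ)/def2-TZVP and 37.1 kcal/mol at ωB97M-V/def2-TZVP.

You can also read each of three levels against the one that supplied the structures. For the first pair, in electronic energy in the gas phase, the change from B3LYP-D3(BJ)/def2-SVP to B3LYP/6-31G(d)//B3LYP-D3(BJ)/def2-SVP raises the barrier, counted from the reactant at its lowest located minimum, by 2.9 kcal/mol. For the second pair, in electronic energy in the gas phase, the change from B3LYP-D3(BJ)/def2-SVP to B3LYP-D3(BJ)/6-31G(d)//B3LYP-D3(BJ)/def2-SVP moves the barrier, counted from the reactant at its lowest located minimum, by 1.0 kcal/mol: the two values count as about the same. For the third pair, in electronic energy in the gas phase, the change from B3LYP-D3(BJ)/def2-SVP to B3LYP-D3(BJ)/def2-TZVP//B3LYP-D3(BJ)/def2-SVP raises the barrier, counted from the reactant at its lowest located minimum, by 1.7 kcal/mol.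

That leaves the end of the path, where the product stands. The step has a -7.2 kcal/mol reaction energy between the minima at the two ends of the path, in electronic energy at B3LYP-D3(BJ)/def2-SVP in the gas phase. The calculation also shows a -5.7 kcal/mol reaction energy between the minima at the two ends of the path, in electronic energy at ωB97M-V/def2-TZVP//B3LYP-D3(BJ)/def2-SVP in the gas phase.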